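`O=C(c1ccc[c:7](-[c:3]2[n:9][o:6][c:4](=O)[o:8]2)c1)C(F)(F)F`

The reactant has a five-membered ring joined to a benzene ring. C3 in that ring carries the aryl carbon C7 and is bonded to N9 and O8. N9 is joined to O6, and O6 and O8 both sit on C4, which also bears a carbonyl oxygen. A trifluoroacetyl group sits on the same benzene ring as C7.

Read from left to right, the drawing is `O=C(c1ccc[c:7](-[c:3]2[n:9][o:6][c:4](=O)[o:8]2)c1)C(F)(F)F>>O=C(c1ccc[c:7]([N:9]=[C:3]=[O:8])c1)C(F)(F)F.O=[C:4]=[O:6]`.

As drawn, from left to right, this step is a loss of carbon dioxide from a dioxazolone to an isocyanate (the Lossen type).

One bond forms, C7-N9. Three bonds break: C7-C3, N9-O6 and C4-O8. C4 and O6 leave in carbon dioxide, and C3 keeps O8 in the isocyanate.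

What should happen can be argued from these structures alone. The forecaster reasoned that N9-O6 would be the weakest link and that its cleavage would lead the motion. It reasoned that the shift of C7 onto N9 would come once N9 had begun to lose O6, so that N9-O6 should change ahead of C7-N9. The forecaster judged the transition state to be central: the migration should lag, while the stretching of N9-O6 and C4-O8 should already carry a lot of the change. It pictured the ring opening as coming first and the shift coming then, and it expected a path in two stages. The forecaster thought the trifluoroacetyl group would make the aryl a poorer migrating group, and it expected a barrier set by breaking a nitrogen-oxygen bond inside a cyclic framework.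

In what comes, energies are given in electronic energy at B3LYP-D3(BJ)/def2-SVP in the gas phase, unless something else is named, and a barrier is counted from the minimum at the reactant end of the path, and the bond orders are of Wiberg's kind, in the IAO basis.

The atoms to watch are C7 and N9, with O6 and O8 on the ring. 1% into the stretch of the path in which the bonds change, the electronic energy at B3LYP-D3(BJ)/def2-SVP in the gas phase stands at 10.6 kcal/mol above the minimum at the reactant end of the path; C7-N9 is 2.40 Å long (bond order 0.01), C7-C3 is 1.50 Å long (1.00), N9-O6 is 1.44 Å long (0.96), C4-O8 is 1.52 Å long (0.83).

How high is the saddle point? The climb comes out as a barrier of 42.1 kcal/mol in electronic energy above the minimum at the reactant end of the path at B3LYP-D3(BJ)/def2-SVP in the gas phase. Next to it stands a barrier of 44.6 kcal/mol in electronic energy above the minimum at the reactant end of the path at ωB97M-V/def2-TZVP//B3LYP-D3(BJ)/def2-SVP in the gas phase. The blind forecast of 35.0 kcal/mol for the barrier in electronic energy above the minimum at the reactant end of the path at B3LYP-D3(BJ)/def2-SVP in the gas phase was 7.1 kcal/mol too low.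

Where on the path does it lie? The transition state comes at 38% of the stretch of the path in which the bonds change. The blind forecast that the transition state would be central holds: judged by how far the bond changes have come, the transition state is central.

Do C7-N9 and N9-O6 change together or one after the other? The forecast that N9-O6 would change before C7-N9 along the path holds: along the path C7-N9 lags behind N9-O6. N9-O6 reaches half of its change at 31% of the stretch of the path in which the bonds change, and C7-N9 reaches half of its change at 63% of that stretch. For the remaining two bonds, C4-O8 reaches half of its change at 18% of that stretch, and C7-C3 reaches half of its change at 62% of that stretch. The forecast that the cleavage of N9-O6 would lead the motion does not hold: C4-O8 changes ahead of it.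

What of the shape of the path? The blind forecast that the path would run in two stages does not hold: the path runs in one stage.

The bond to look at now is C7-N9, with C7-C3 beside it. 100% into the stretch of the path in which the bonds change, the electronic energy at B3LYP-D3(BJ)/def2-SVP in the gas phase stands at 16.3 kcal/mol below the minimum at the reactant end of the path; C7-N9 is 1.44 Å long (bond order 0.93), C7-C3 is 2.04 Å long (0.08), N9-O6 is 2.71 Å long (0.00), C4-O8 is 2.60 Å long (0.01).

At 100% of that stretch the path is not yet at its end: the energy there lies 31.0 kcal/mol above the minimum at the product end of the path. The calculation gives a -47.3 kcal/mol reaction energy in electronic energy between the minima at the two ends of the path at B3LYP-D3(BJ)/def2-SVP in the gas phase.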